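On the alkene `CCO[C:7](C)=[CH2:5]`, C7 carries an ethoxy group and a methyl group, and C5 at the other end of the double bond is a methylene end. In the nitrile imine `[CH:2]#[N+:6][NH-:9]`, C2 bears one hydrogen and is triply bonded to N6, which carries the formal positive charge; N9, attached to N6, bears one hydrogen and the formal negative charge. The reaction as drawn is `[CH:2]#[N+:6][NH-:9].CCO[C:7](C)=[CH2:5]>>CCO[C@@:7]1(C)[NH:9][N:6]=[CH:2][CH2:5]1`. The step drawn here, read from left to right, is a 1,3-dipolar cycloaddition of a nitrile imine to an alkene. The product `CCO[C@@:7]1(C)[NH:9][N:6]=[CH:2][CH2:5]1` is a five-membered ring of C7, N9, N6, C2 and C5. Two new bonds stand in it: C2-C5 joins the carbon end of the nitrile imine to the methylene end of the alkene, and N9-C7 joins the nitrogen end to the carbon bearing the ethoxy group. C5-C7 drops to a single bond, and C2-N6 is drawn as a double bond in place of the triple bond. Neither N6 nor N9 carries a formal charge in the product. C7 is a stereocentre, with the ethoxy group, the methyl group, N9 and C5 as its four substituents. One set of geometries, optimised at B3LYP-D3(BJ)/def2-SVP, serves both levels; all energies are electronic energies in the gas phase; by reaction energy is meant the difference between the separate, relaxed molecules of the two sides. From B3LYP-D3(BJ)/def2-SVP to B3LYP-D3(BJ)/def2-TZVP this step's reaction energy goes from -62.6 kcal/mol to -56.1 kcal/mol: a shift of +6.5 kcal/mol. In this class, with 323 steps counted, shifts run from +5.8 kcal/mol to +9.1 kcal/mol in eight cases of ten, with a median of +6.8 kcal/mol; among those counted, this step lies inside that span. For a further step in this class, the class's rule gives its reaction energy at B3LYP-D3(BJ)/def2-TZVP as the one at B3LYP-D3(BJ)/def2-SVP plus 6.8 kcal/mol, allowing 2.3 kcal/mol, as far as that span reaches from the median; the margin is on the shift between the two levels alone, not on how accurate either level is. On this step: -62.6 kcal/mol plus 6.8 kcal/mol gives -55.8 kcal/mol, where B3LYP-D3(BJ)/def2-TZVP gives -56.1 kcal/mol, 0.3 kcal/mol away, inside the margin. This step's reaction energy is better taken from ωB97M-V/def2-TZVP, which on the same geometries gives -68.0 kcal/mol.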